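Take the bonds that have to change in `C/[CH:1]=[CH:5]/[CH2:8][SiH2:2]c1ccc(F)cc1>>C[C@@H:1]([CH:5]=[CH2:8])[SiH2:2]c1ccc(F)cc1`: Si2-C1 forms and Si2-C8 breaks. What does that do to the carbon chain? C5-C1 drops to a single bond, and C8-C5 rises to a double bond. Read the two sides and you see the silicon atom change its carbon: on the left it sits on the methylene end, C8, and on the right on C1, the carbon that carries the methyl group. The fluorinated ring keeps its bond to silicon on both sides. The step drawn here, read from left to right, is a 1,3-silyl shift of an allylsilane.

Now you want a number, and here is the catch: the barrier of this one saddle point can be quoted as several numbers, all correct. From where is it counted? Which level of theory stands behind it? And how far apart do the numbers lie? Keep those questions open for a moment and fix the terms: unless something else is named, an energy here is an electronic energy at ωB97M-V/def2-TZVP on geometries from B3LYP-D3(BJ)/def2-SVP in the gas phase, and a barrier is counted from the reactant at its lowest located minimum.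

How high is the saddle point, then? The calculation finds a barrier in electronic energy above the reactant at its lowest located minimum at ωB97M-V/def2-TZVP//B3LYP-D3(BJ)/def2-SVP in the gas phase that comes to 45.9 kcal/mol.

Where else can you start the count? The path has a minimum of its own at the reactant end. Here you get a barrier in electronic energy above the minimum at the reactant end of the path at ωB97M-V/def2-TZVP//B3LYP-D3(BJ)/def2-SVP in the gas phase that comes to 45.5 kcal/mol.

Now turn to the level of theory. What does each one give? With the saddle point and the minima on both sides kept as optimised at B3LYP-D3(BJ)/def2-SVP, the barrier in electronic energy above the reactant at its lowest located minimum in the gas phase comes to 48.6 kcal/mol at B3LYP-D3(BJ)/def2-SVP, 47.3 kcal/mol at B3LYP-D3(BJ)/def2-TZVP, 48.8 kcal/mol at ωB97X-D/6-311+G(d,p), 49.2 kcal/mol at ωB97X-D/def2-SVP and 45.9 kcal/mol at ωB97M-V/def2-TZVP.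

Each of those can be set beside the level on which the geometries were optimised. How far does the number move? Set against B3LYP-D3(BJ)/def2-SVP, B3LYP-D3(BJ)/def2-TZVP//B3LYP-D3(BJ)/def2-SVP lowers the barrier, counted from the reactant at its lowest located minimum, by 1.3 kcal/mol, both in electronic energy in the gas phase. Next, set against B3LYP-D3(BJ)/def2-SVP, ωB97X-D/def2-SVP//B3LYP-D3(BJ)/def2-SVP moves the barrier, counted from the reactant at its lowest located minimum, by 0.6 kcal/mol, which counts as about the same, both in electronic energy in the gas phase. Last, set against B3LYP-D3(BJ)/def2-SVP, ωB97X-D/6-311+G(d,p)//B3LYP-D3(BJ)/def2-SVP moves the barrier, counted from the reactant at its lowest located minimum, by 0.2 kcal/mol, which counts as about the same, both in electronic energy in the gas phase.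

Where does the step lead? The step has a reaction energy in electronic energy between the minima at the two ends of the path at B3LYP-D3(BJ)/def2-SVP in the gas phase that comes to 3.3 kcal/mol. The shift shows a reaction energy in electronic energy between the minima at the two ends of the path at ωB97M-V/def2-TZVP//B3LYP-D3(BJ)/def2-SVP in the gas phase that comes to 2.9 kcal/mol.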